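`C[Si-:1](C)[S@@H+:2]CCc1cccc(F)c1`

Student: I keep seeing several numbers quoted as the barrier of one step, so which of them is the barrier?

Tutor: Look at the bonds to be made and broken, Si1-H2 and S2-H2, in the reaction as drawn: `C[Si-:1](C)[S@@H+:2]CCc1cccc(F)c1>>C[SiH:1](C)[S:2]CCc1cccc(F)c1`. Si1-H2 forms and S2-H2 breaks. On the left, Si1 carries two methyl groups and a formal negative charge. S2 carries a formal positive charge, the hydrogen H2 and a two-carbon chain that ends in a benzene ring with a fluorine in the meta position. On the right, both formal charges are gone and the former H2 is bonded to Si1. A single bond joins Si1 and S2 on both sides of the arrow.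

As drawn, from left to right, this step is a shift of a hydrogen from sulfur to silicon in the Lewis adduct of a silylene with a single thiol molecule, the second half of the insertion into the S-H bond, computed in the gas phase.

One saddle point lies between these two structures, and every number that comes belongs to it. So ask three things. How high does it lie above the reactant? Does that height change from one kind of energy to the next? Does it change when the same geometries are taken to other levels of theory? A fourth question waits at the end: where does the step lead?

Here the level is ωB97M-V/def2-TZVP//B3LYP-D3(BJ)/def2-SVP in the gas phase, energies are told in electronic energy and a barrier is measured from the reactant at its lowest located minimum, save where something else is named. Our starting number is a barrier of 13.6 kcal/mol in electronic energy above the reactant at its lowest located minimum at ωB97M-V/def2-TZVP//B3LYP-D3(BJ)/def2-SVP in the gas phase.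

Now walk through the kinds of energy. Zero-point energy comes in with a barrier of 11.4 kcal/mol in electronic energy with zero-point energy above the reactant at its lowest located minimum at ωB97M-V/def2-TZVP//B3LYP-D3(BJ)/def2-SVP in the gas phase. The enthalpy of activation is the enthalpy of the saddle point minus the enthalpy of the reactant, at constant pressure. Here the calculation puts it at a barrier of 11.2 kcal/mol in enthalpy above the reactant at its lowest located minimum at ωB97M-V/def2-TZVP//B3LYP-D3(BJ)/def2-SVP in the gas phase. Free energy is the next kind, with a barrier of 11.6 kcal/mol in free energy (harmonic, 1 atm) above the reactant at its lowest located minimum at ωB97M-V/def2-TZVP//B3LYP-D3(BJ)/def2-SVP in the gas phase. Treating the low modes differently gives a barrier of 11.5 kcal/mol in free energy (low modes after Grimme, 1 atm) above the reactant at its lowest located minimum at ωB97M-V/def2-TZVP//B3LYP-D3(BJ)/def2-SVP in the gas phase. A change of standard state, taken on the harmonic free energy, gives a barrier of 11.6 kcal/mol in free energy (harmonic, 1 M) above the reactant at its lowest located minimum at ωB97M-V/def2-TZVP//B3LYP-D3(BJ)/def2-SVP in the gas phase. The same change with the treated low modes gives a barrier of 11.5 kcal/mol in free energy (low modes after Grimme, 1 M) above the reactant at its lowest located minimum at ωB97M-V/def2-TZVP//B3LYP-D3(BJ)/def2-SVP in the gas phase.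

Turn now from the kind of energy to the level of theory. Level after level on the same structures (the saddle point and the minima on both sides, from B3LYP-D3(BJ)/def2-SVP), the barrier in electronic energy above the reactant at its lowest located minimum in the gas phase reads 9.2 kcal/mol at B3LYP-D3(BJ)/def2-SVP, 9.7 kcal/mol at B3LYP-D3(BJ)/def2-TZVP, 8.8 kcal/mol at PBE0-D3(BJ)/def2-SVP, 11.4 kcal/mol at ωB97X-D/6-311+G(d,p) and 13.6 kcal/mol at ωB97M-V/def2-TZVP. Three comparisons start from the level that produced the geometries. In the first, set against B3LYP-D3(BJ)/def2-SVP, B3LYP-D3(BJ)/def2-TZVP//B3LYP-D3(BJ)/def2-SVP moves the barrier, counted from the reactant at its lowest located minimum, by 0.5 kcal/mol: the two values count as about the same; both barriers are in electronic energy in the gas phase. In the second, set against B3LYP-D3(BJ)/def2-SVP, PBE0-D3(BJ)/def2-SVP//B3LYP-D3(BJ)/def2-SVP moves the barrier, counted from the reactant at its lowest located minimum, by 0.4 kcal/mol: the two values count as about the same; both barriers are in electronic energy in the gas phase. In the third, set against B3LYP-D3(BJ)/def2-SVP, ωB97X-D/6-311+G(d,p)//B3LYP-D3(BJ)/def2-SVP raises the barrier, counted from the reactant at its lowest located minimum, by 2.2 kcal/mol; both barriers are in electronic energy in the gas phase.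

That leaves the fourth question, and the product `C[SiH](C)SCCc1cccc(F)c1`. The path shows a reaction energy of -56.3 kcal/mol in electronic energy between the minima at the two ends of the path at B3LYP-D3(BJ)/def2-SVP in the gas phase. The step has a reaction energy of -58.3 kcal/mol in electronic energy between the minima at the two ends of the path at ωB97M-V/def2-TZVP//B3LYP-D3(BJ)/def2-SVP in the gas phase.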